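`N#Cc1cccc([C:4](=[O:1])[SiH3:7])c1`

Si7-O1 has to be made and Si7-C4 has to be broken, in this drawing: `N#Cc1cccc([C:4](=[O:1])[SiH3:7])c1>>N#Cc1cccc([C:4][O:1][SiH3:7])c1`. The step drawn here, read from left to right, is a 1,2-shift of silicon from carbon to oxygen in an acylsilane.

Left side: a benzene ring with two substituents, meta to each other, a cyano group and the acyl carbon C4. The cyano carbon is bonded to the ring and triple-bonded to its nitrogen. C4 has three neighbours: a ring carbon, O1 through a double bond, and Si7. O1 is terminal, with C4 as its one partner. Si7 is the silicon of a silyl group and carries three hydrogens besides its bond to C4.

Right side: an isomer of the left, the same atoms with a new connectivity. C4 has two neighbours, the ring carbon and O1, and bears no hydrogen. As drawn, that is a carbene carbon. C4-O1 drops to a single bond. O1 has two neighbours, C4 and Si7, and links the carbene carbon to the silyl group as an ether-type oxygen. No atom on either side carries a formal charge.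

All energies are electronic energies in the gas phase; reaction energies are differences between the reactant and the product, each at its lowest located minimum; the geometries come from B3LYP-D3(BJ)/def2-SVP and stay the same at both levels. For this step the calculation gives a reaction energy of 32.7 kcal/mol at B3LYP-D3(BJ)/def2-SVP and of 28.9 kcal/mol at B3LYP-D3(BJ)/def2-TZVP; the shift is -3.8 kcal/mol. Among the 105 steps counted for this class, shifts run from -4.2 kcal/mol to -3.3 kcal/mol in eight cases of ten, with a median of -3.7 kcal/mol; among those counted, this step lies inside that span. For a further step of this class, take 3.7 kcal/mol off the value at B3LYP-D3(BJ)/def2-SVP, and the result estimates that step's reaction energy at B3LYP-D3(BJ)/def2-TZVP, with a margin of 0.5 kcal/mol, as far as that span reaches from the median; it is the shift's spread that the margin measures: how near either level comes to the true value is another matter. Applied to this step, the rule turns 32.7 kcal/mol into 29.0 kcal/mol (less 3.7 kcal/mol); the value computed at B3LYP-D3(BJ)/def2-TZVP is 28.9 kcal/mol, 0.1 kcal/mol away, inside the margin.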